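Bonds to make and bonds to break, by atom label, are read from the reaction as drawn: `CCC[C:7]#[N+:9][N-:2]/[C:8](OC)=[N:1]/C>>CCC[c:7]1[n:9][n:2][c:8](OC)[n:1]1C`. As drawn, from left to right, this step is a ring closure of an N-imidoyl nitrile imine to a 4H-1,2,4-triazole.

C7-N1 is the one new bond, and no bond breaks. The reactant, `CCC[C:7]#[N+:9][N-:2]/[C:8](=[N:1]/C)OC`, is an open chain with C7 at one end of the reacting part and N1 at the other. C7 carries the propyl group and is tied to N9 by a triple bond. N9 bears a formal plus charge, and its neighbour N2 bears a formal minus charge. N2 is joined to C8, which carries the methoxy group and a double bond to N1, and N1 carries the methyl group. The product, `CCC[c:7]1[n:9][n:2][c:8](OC)[n:1]1C`, is a triazole with a five-membered ring of two carbons and three nitrogens, and it carries no formal charges. Written with localised bonds, the ring shows three changes of bond type: N2-C8 rises to a double bond, C8-N1 drops to a single bond, and C7-N9 is a double bond where the reactant has a triple bond. The new bond puts the propyl group and the methyl group on neighbouring ring atoms.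

The energies are electronic, in the gas phase; the geometries come from B3LYP-D3(BJ)/def2-SVP and stay the same at both levels; a reaction energy is the difference between the reactant and the product, each at its lowest located minimum. This step's reaction energy reads -53.5 kcal/mol at M06-2X/def2-TZVP and -57.0 kcal/mol at ωB97M-V/def2-TZVP, a shift of -3.5 kcal/mol. Among the 65 steps counted for this class, the shift has a median of -3.8 kcal/mol, eight of ten from -4.2 kcal/mol to -3.1 kcal/mol; this step, one of those counted, lies inside that span. On a further step of the class, take 3.8 kcal/mol off the value at M06-2X/def2-TZVP, and the result estimates that step's reaction energy at ωB97M-V/def2-TZVP, usually to within 0.7 kcal/mol, as far as that span reaches from the median; it is the shift's spread that the margin measures: how near either level comes to the true value is another matter. Applied to this step, the rule turns -53.5 kcal/mol into -57.3 kcal/mol (less 3.8 kcal/mol), against -57.0 kcal/mol at ωB97M-V/def2-TZVP; the difference, 0.3 kcal/mol, is inside the margin; the rule aside, 3.5 kcal/mol separates the value at M06-2X/def2-TZVP from the value at ωB97M-V/def2-TZVP.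

How often such an estimate holds was counted on some computed cases of the class; for further cases it may hold less often.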